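How high is the barrier of the step `CC[C:9](C)=[N+:1]=[N-:3].O=[N+]([O-])[CH:8]=[CH2:6]>>CC[C@@:9]1(C)[N:1]=[N:3][CH2:6][C@@H:8]1[N+](=O)[O-]`, and how far does it differ when the same saddle point is recomputed in other surroundings?

The ring of atoms in which the bonds change has five members at the saddle point: C9, N1 and N3 from the diazo compound, C6 and C8 from nitroethene. In the diazo compound C9 carries the ethyl and the methyl group and is double-bonded to N1, N1 is double-bonded to N3, and N3 is the terminal atom; N1 bears a formal plus and N3 a formal minus. In nitroethene C8 carries the nitro group and is double-bonded to C6, the methylene end.

Which bonds must form? The product as drawn answers that. C9-C8 forms, and it joins the carbon with the ethyl and methyl groups to the carbon with the nitro group. N3-C6 forms, and it joins the terminal nitrogen to the methylene end. Two bonds form in this step and no bond breaks outright: every atom of both reactants stays in the product. C9-N1 drops to a single bond, and C8-C6 drops to a single bond. N1-N3 is drawn as a double bond on both sides of the arrow. The formal charges on N1 and N3 are gone from the product, and the nitro group keeps the charges it is drawn with and stands on C8 throughout. The hydrogen count at C6 and at C8 is the same on both sides, so no hydrogen moves. In the product C9 has four neighbours: the ethyl group, the methyl group, N1 and C8. C9 and C8 are both drawn as stereocentres.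

How high, then, is the saddle point between these structures?

Energies are electronic, at B3LYP-D3(BJ)/def2-SVP; the barrier is counted from the complex of the two partners; each number in a solvent rests on single points at the gas-phase geometries and is set against the gas phase; 0.5 kcal/mol or less counts as about the same. For the step as drawn, the calculation gives a barrier of 9.7 kcal/mol in the gas phase. In the conductor-like model acetonitrile lowers the barrier by 1.3 kcal/mol and toluene lowers it by 0.7 kcal/mol. In SMD acetonitrile lowers the barrier by 1.2 kcal/mol and toluene lowers it by 0.5 kcal/mol: the second counts as about the same as in the gas phase. For each solvent the two continuum models, the conductor-like one and SMD, give barriers within 0.5 kcal/mol of each other. The charges are IAO charges. The labelled atoms are the diazo carbon C9, the nitrogens N1 and N3, and the alkene carbons C8 and C6, and at them C9-C8 forms, N3-C6 forms, C9-N1 drops to a single bond and C8-C6 drops to a single bond. At the transition state the labelled atoms bear about as much charge, signs aside, as at the reactant end of the path. Take 100 steps computed alike whose labelled atoms bear about as much charge, signs aside, at the transition state: acetonitrile in the conductor-like model lowers the barrier in 51 of them, leaves it about the same in 33 and raises it in 16; this step is among the 51 with the lower barrier; in SMD acetonitrile lowers this step's barrier.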